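At the reactant end of the path, before any bond has started to change, there is a single molecule, `CN1CC=C(c2cccc(Cl)c2)C1`, built on a five-membered ring of one nitrogen and four carbons. The whole step as drawn, with labels on the reacting atoms, is `CN1[CH2:5][CH:7]=[C:4](c2cccc(Cl)c2)[CH2:1]1>>Cn1[cH:5][cH:7][c:4](-c2cccc(Cl)c2)[cH:1]1.[H][H]`. As drawn, from left to right, this step is a loss of dihydrogen from a five-membered ring (a 1,4-elimination across the ring).

Going round the reactant ring from the nitrogen, the atoms are C5, C7, C4 and C1, and C1 is bonded back to the nitrogen. C5 and C1 are the two methylene carbons of the ring, and each carries two hydrogens. One of the pair on C5 is named H5, and one of the pair on C1 is named H1. These two carbons are linked in two ways: through the nitrogen on one side, and through C7 and C4 on the other. The nitrogen between them bears a methyl group, which lies outside the ring and takes no part in the bond changes. The ring's one double bond joins C7 to C4. C7 carries a hydrogen. C4 carries no hydrogen and bears a chlorophenyl group, with the chlorine meta to the bond that joins the two rings. The two methylene ends therefore differ in their neighbours: C5 is bonded to C7, the carbon with the hydrogen, and C1 is bonded to C4, the carbon with the chlorophenyl group.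

The products are two molecules, the pyrrole `Cn1[cH:5][cH:7][c:4](-c2cccc(Cl)c2)[cH:1]1` and dihydrogen `[H][H]`. Two bonds break, H5-C5 and C1-H1, and one bond forms, H5-H1, which joins the two departing hydrogens to each other. Inside the ring, C5-C7 and C4-C1 each gain double-bond character, and C7-C4 drops to a single bond. No ring bond opens, so the five ring atoms stay linked in the same sequence. C5 and C1 each keep one hydrogen, C7 keeps its hydrogen, and the methyl and chlorophenyl groups stay on the nitrogen and on C4.

At B3LYP-D3(BJ)/def2-SVP in the gas phase: electronic energies, counted from the minimum at the reactant end of the path; a bond's progress is the share made of its change in Wiberg bond order between the path's two ends. The barrier comes to 45.7 kcal/mol, the reaction energy to +3.0 kcal/mol. At the saddle point H5-H1 measures 1.12 Å (bond order 0.39), H5-C5 measures 1.51 Å (bond order 0.47) and C1-H1 measures 1.49 Å (bond order 0.49). The 128 steps of its class, computed alike, have a median of 47% for how far the three forming and breaking bonds have come at the saddle point, and eight of ten lie between 45% and 55%; here it is 45% on the mean: this step lies at the lower edge of that span, within a point of its end. Up to a reaction energy of +10.1 kcal/mol, their median, these steps make up the less uphill half, with saddle points at a median of 45%; the other half at 48%: in this class the bonds have come less far at the saddle points of the less uphill steps; this step is of the less uphill half. Beside two other classes computed alike, from the most downhill on, each with its median reaction energy and the median of how far the bonds have come at its saddle points: 222 steps of the kind a diimide reduction of an alkene: -71.4 kcal/mol, 21%; 54 steps of the kind a ring closure of an alpha-diazoimine to a 1,2,3-triazole: -22.4 kcal/mol, 20%; this step's own class, 128 steps: +10.1 kcal/mol, 47%. Eight of ten or more of the steps of this step's class keep within 8 points of its median; allow for as much on a next step of the class; less far the less uphill that next step is.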